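In the reaction `Br[c:6]1o[cH:3][cH:1][cH:8]1.Fc1cc(F)cc([CH:7]=[O:4])c1>>Fc1cc(F)cc([C@H:7]2[C@H:3]3O[C@:6](Br)([CH:8]=[CH:1]3)[O:4]2)c1`, bromine sits on C6 of the furan ring, right beside the ring oxygen, while C3, the other carbon next to that oxygen, carries hydrogen. C7 is the aldehyde carbon, bonded to O4 and to a phenyl ring with two fluorines. C3-C7 and C6-O4 form. C1-C8 rises to a double bond. C3-C1 and C8-C6 drop to a single bond, and C7-O4 drops to a single bond. The step drawn here, read from left to right, is a hetero-Diels-Alder reaction of a diene with a heterodienophile.

The forecaster expected the two fluorines to make the aldehyde a more willing partner. It reasoned that the bromine would mildly hold the diene back. The forecaster judged that the furan would be sluggish because its ring stabilization had to be surrendered. It also reasoned that the carbonyl would be a poor partner, since a strong carbon-oxygen pi bond had to be sacrificed. The forecaster inferred that these costs would set the height of the climb. For the overall balance, the forecaster argued that the two new sigma bonds would only partly repay what the furan ring and the carbonyl had lost. The forecaster thought that bromine flanked by two oxygens would lend some extra stabilization. It concluded that the product would lie below the separated molecules.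

How high is the saddle point? What follows is electronic energy at ωB97M-V/def2-TZVP on geometries from B3LYP-D3(BJ)/def2-SVP in the gas phase, with each barrier counted from the separated molecules, wherever nothing else is named. For the exo path, where the reacting atoms form a ring of six atoms, the calculation finds a barrier that comes to 23.6 kcal/mol above the separated molecules, in electronic energy at ωB97M-V/def2-TZVP//B3LYP-D3(BJ)/def2-SVP in the gas phase. On the height of this saddle point, the blind forecast of 32.0 kcal/mol for the barrier in electronic energy above the separated molecules at ωB97M-V/def2-TZVP//B3LYP-D3(BJ)/def2-SVP in the gas phase proved 8.4 kcal/mol too high.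

The same saddle point carries other numbers once the kind of energy changes. Zero-point energy brings a barrier that comes to 24.6 kcal/mol above the separated molecules, in electronic energy with zero-point energy at ωB97M-V/def2-TZVP//B3LYP-D3(BJ)/def2-SVP in the gas phase. Enthalpy gives a barrier that comes to 24.0 kcal/mol above the separated molecules, in enthalpy at ωB97M-V/def2-TZVP//B3LYP-D3(BJ)/def2-SVP in the gas phase. The step then faces a barrier that comes to 38.1 kcal/mol above the separated molecules, in free energy (harmonic, 1 atm) at ωB97M-V/def2-TZVP//B3LYP-D3(BJ)/def2-SVP in the gas phase.

The treatment of low modes after Grimme gives each vibration an entropy between that of a harmonic oscillator and that of a free rotor, the softer vibrations lying closer to the rotor, while zero-point energy and enthalpy stay harmonic. With that treatment the climb becomes a barrier that comes to 39.2 kcal/mol above the separated molecules, in free energy (low modes after Grimme, 1 atm) at ωB97M-V/def2-TZVP//B3LYP-D3(BJ)/def2-SVP in the gas phase. A change of standard state brings a barrier that comes to 37.3 kcal/mol above the separated molecules, in free energy (low modes after Grimme, 1 M) at ωB97M-V/def2-TZVP//B3LYP-D3(BJ)/def2-SVP in the gas phase. Its harmonic counterpart is a barrier that comes to 36.2 kcal/mol above the separated molecules, in free energy (harmonic, 1 M) at ωB97M-V/def2-TZVP//B3LYP-D3(BJ)/def2-SVP in the gas phase.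

The count can also start at the minimum where the two partners lie in a complex. That start yields a barrier that comes to 29.8 kcal/mol above the complex of the two partners, in electronic energy at ωB97M-V/def2-TZVP//B3LYP-D3(BJ)/def2-SVP in the gas phase. The same start gives a barrier that comes to 33.3 kcal/mol above the complex of the two partners, in free energy (harmonic, 1 atm) at ωB97M-V/def2-TZVP//B3LYP-D3(BJ)/def2-SVP in the gas phase. Counted from the complex of the two partners the barrier in electronic energy at B3LYP-D3(BJ)/def2-SVP in the gas phase is 8.3 kcal/mol higher than counted from the separated molecules. The depth of the complex is no sharp number here: in a double-zeta basis close partners borrow each other's basis functions, and that lowers both the complex and the transition state by a few kcal/mol against the separated molecules.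

The step leads to a 1.1 kcal/mol reaction energy between the separate, relaxed molecules of the two sides, in electronic energy at ωB97M-V/def2-TZVP//B3LYP-D3(BJ)/def2-SVP in the gas phase. The blind forecast of -4.0 kcal/mol for the reaction energy in electronic energy between the separate, relaxed molecules of the two sides at ωB97M-V/def2-TZVP//B3LYP-D3(BJ)/def2-SVP in the gas phase proved 5.1 kcal/mol too low. The path ends with a 7.4 kcal/mol reaction energy between the minima at the two ends of the path, in electronic energy at ωB97M-V/def2-TZVP//B3LYP-D3(BJ)/def2-SVP in the gas phase. The geometry level gives a 15.6 kcal/mol reaction energy between the minima at the two ends of the path, in electronic energy at B3LYP-D3(BJ)/def2-SVP in the gas phase.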